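The reaction as drawn, `c1ccc([C@@H:1]2[CH:5]=[C:3](c3ccco3)[CH2:9][N:7]=[N:8]2)cc1>>c1ccc(/[CH:1]=[CH:5]/[C:3](c2ccco2)=[CH2:9])cc1.[N:7]#[N:8]`, places a phenyl group on C1, a stereocentre that also carries one hydrogen and is bonded to N8. C9, the carbon bonded to N7, is a methylene carbon with two hydrogens and no other substituent. Next to C9 stands C3, which holds a furyl group, attached through the furan carbon adjacent to the ring oxygen. Next to C1 stands C5, which carries one hydrogen, and C3 and C5 share the one carbon-carbon double bond of the central ring. The reactant is a single six-membered ring with a nitrogen-nitrogen double bond in it, and the phenyl and furyl groups are its two substituents. In the reaction, C9-N7 and C1-N8 break, and the ring opens at both of these bonds. N7 and N8 leave as dinitrogen, with N8-N7 rising to a triple bond. C3-C5 drops to a single bond, while C9-C3 and C5-C1 each rise to a double bond. The product is an open-chain diene, with C9 now a methylene end and C1 now a vinylic carbon bearing the phenyl group and one hydrogen, drawn in the (E) form.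

This reaction's class has a card (the numbers of one class's reactions, counted together), which rests on 42 reactions of our own computing; each is, as drawn, a retro-Diels-Alder loss of dinitrogen from a 3,6-dihydropyridazine to a diene; all of them start from a 3,6-dihydropyridazine with groups beside nitrogen and on the double bond; the card takes, of each reaction, the path that forms the new stereogenic double bond in the (E) form. All energies here are electronic, at ωB97M-V/def2-TZVP//B3LYP-D3(BJ)/def2-SVP in the gas phase, and a barrier is measured from the minimum at the reactant end of the path. The card's median barrier is 12.5 kcal/mol, and eight of ten of its barriers lie between 9.9 kcal/mol and 16.7 kcal/mol. The card's test on itself: each member is left out in turn and given the median of the others; the mean absolute error is 2.3 kcal/mol, and 45% of the estimates lie within two kcal/mol. Made without this reaction, the estimate is 12.6 kcal/mol. Calculated, this reaction's barrier is 11.0 kcal/mol. Against the card's middle eight tenths this barrier lies inside the span. By 1.6 kcal/mol the estimate is too high: a miss smaller than the card's mean error, 2.3 kcal/mol. The card tells the two breaking bonds by their length: in each of its reactions the shorter one and the longer one; at the saddle point, for the shorter breaking bond (C9-N7 here) eight of ten of the card's reactions have 1.66 Å to 1.85 Å, the card estimates 1.77 Å, and the calculation gives 1.66 Å; for the longer breaking bond (C1-N8 here) eight of ten of the card's reactions have 1.85 Å to 1.96 Å, the card estimates 1.89 Å, and the calculation gives 1.95 Å.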